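Look at the two molecules before anything else. The first, `CO[CH:2]=[C:9]=O`, carries a methoxy group and a hydrogen on C2, and C9 is doubly bonded both to C2 and to an oxygen. The second, `C1C[CH:5]=[CH:4]O1`, is a five-membered ring in which C4 is bonded to the ring oxygen and C5 to a methylene group. Which bonds have to change? C2-C4 forms and C9-C5 forms, so a four-membered ring closes, fused to the five-membered one, as drawn in `CO[C@H:2]1[C:9](=O)[C@@H:5]2CCO[C@H:4]12`.

How high would you put the climb from the drawings alone? The forecaster reasoned that the ring oxygen makes the alkene a strong donor, which should bring the barrier under that of a plain alkene. It thought the methoxy group on C2 would blunt the electrophilic character of C9 and give back part of that gain. For the reaction energy, the forecaster argued that two pi bonds are traded for two sigma bonds while the carbonyl group stays, and it expected the cost of the small ring and of the lost enol ether conjugation to be outweighed.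

Now you need a convention: what follows is electronic energy at ωB97M-V/def2-TZVP on geometries from B3LYP-D3(BJ)/def2-SVP in the gas phase wherever nothing else is named, with each barrier counted from the separated molecules. At the saddle point the calculation finds an 8.5 kcal/mol barrier in electronic energy above the separated molecules at ωB97M-V/def2-TZVP//B3LYP-D3(BJ)/def2-SVP in the gas phase. On that height, the blind forecast of 22.0 kcal/mol for the barrier in electronic energy above the separated molecules at ωB97M-V/def2-TZVP//B3LYP-D3(BJ)/def2-SVP in the gas phase lies 13.5 kcal/mol over the calculated value. The blind forecast of -33.0 kcal/mol for the reaction energy in electronic energy between the separate, relaxed molecules of the two sides at ωB97M-V/def2-TZVP//B3LYP-D3(BJ)/def2-SVP in the gas phase lies 3.4 kcal/mol over the calculated value.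

What happens to the same saddle point as you change the kind of energy? Step along the ladder with me: going from electronic energy to electronic energy with zero-point energy at B3LYP-D3(BJ)/def2-SVP in the gas phase raises the barrier, counted from the separated molecules, by 1.7 kcal/mol. For the next rung, going from electronic energy to enthalpy at B3LYP-D3(BJ)/def2-SVP in the gas phase raises the barrier, counted from the separated molecules, by 1.2 kcal/mol. The free energy is another matter, with a 22.7 kcal/mol barrier in free energy (harmonic, 1 atm) above the separated molecules at ωB97M-V/def2-TZVP//B3LYP-D3(BJ)/def2-SVP in the gas phase.

What is the treatment of low modes after Grimme? Each vibration's entropy is placed between that of a harmonic oscillator and that of a free rotor, closer to the rotor the softer the vibration is, while zero-point energy and enthalpy stay harmonic. With it you get a 23.1 kcal/mol barrier in free energy (low modes after Grimme, 1 atm) above the separated molecules at ωB97M-V/def2-TZVP//B3LYP-D3(BJ)/def2-SVP in the gas phase. Change the standard state as well, and the computed value is a 21.2 kcal/mol barrier in free energy (low modes after Grimme, 1 M) above the separated molecules at ωB97M-V/def2-TZVP//B3LYP-D3(BJ)/def2-SVP in the gas phase.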